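Two equations go up on the board: `C=C/[N:7]=[NH+:9]\[CH2-:8].[O+]#[C:5][O-:12]>>C=C[N:7]1[O:12][C:5](=O)[CH2:8][NH:9]1`, which we call the first reaction, and `O[C:11](O)=[O:6].C=[C:2]=[CH:4][OH:14]>>C=[C:2]([C:11](O)(O)[OH:6])[CH:4]=[O:14]`, which we call the second reaction. Once we reach the free energy, which barrier stands higher and by how much, that of carbon dioxide closing a ring onto the vinyl-bearing nitrogen chain or that of the hydroxy allene adding to carbonic acid?

Let us begin on the left of the first reaction, with `C=C/[N:7]=[NH+:9]\[CH2-:8]`. It is a chain of three heavy atoms, N7, N9 and C8, with a vinyl group on N7. N7 is double-bonded to N9, N9 carries a hydrogen and a formal plus charge, and C8 is a methylene end with a formal minus charge. The two charges sit on neighbouring atoms and the molecule as a whole is neutral. Its partner is `[O+]#[C:5][O-:12]`, carbon dioxide in the way this drawing writes it: C5 in the middle, a triple bond to an oxygen with a formal plus charge, and a single bond to O12 with a formal minus charge. There is no hydrogen on this molecule. Now the right-hand side, `C=C[N:7]1[O:12][C:5](=O)[CH2:8][NH:9]1`. We walk round its ring from N7 to O12, on to C5, on to C8, on to N9 and back to N7, and we count five atoms. C5 now bears a carbonyl oxygen, the one that carried the plus charge on the left. C8 is still a methylene, lying between N9 and C5. The vinyl group stays on N7, N9 still bears its hydrogen, and the drawing has no formal charges left. Two bonds form in this step, C8-C5 and N7-O12. Each end of the chain picks up one atom of the carbon dioxide: C8 takes the carbon C5 and N7 takes the oxygen O12. Nothing breaks as drawn, and no hydrogen changes its place. C8-N9 and C5-O12 are drawn as single bonds on both sides of the arrow, while the link between the two nitrogens is drawn double on the left and single in the ring.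

Across the board, the second reaction starts from `O[C:11](O)=[O:6]`, carbonic acid: C11 with two hydroxyl groups and a double bond to O6. Its partner is `C=[C:2]=[CH:4][OH:14]`, a hydroxy allene: a methylene end double-bonded to C2, C2 double-bonded to C4, and C4 carrying one hydrogen and the hydroxyl group O14-H14. On the right stands `C=[C:2]([C:11](O)(O)[OH:6])[CH:4]=[O:14]`, and the drawing has no ring in it. C2 still has its methylene end and is now bonded to C11, which carries three hydroxyl groups, one of them O6-H14. C4 is an aldehyde carbon with O14 as its oxygen. Two bonds form here, C11-C2 and O6-H14, and one breaks, O14-H14. C2-C4 drops to a single bond, C4-O14 rises to a double bond, and C11-O6 drops to a single bond. H14 starts on O14 and ends on O6. The calculation's transition state has the reacting atoms in a ring of six atoms, and the drawing lets us walk it: C2, C4, O14, H14, O6, C11 and back to C2. What is new at the end is an aldehyde group and a carbon with three hydroxyl groups on it.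

Now we read the two drawings against each other. Each has two molecules on the left and one on the right. Each joins a carbon of one molecule to a carbon of the other, and in each the receiving carbon starts with bonds to oxygen alone. The first reaction ends in a ring, the second in an open chain. Both molecules on the left of the first reaction carry formal charges; neither on the left of the second does. Counting bonds to hydrogen on the left gives six for each reaction: in the first reaction all six sit on the nitrogen chain, in the second reaction they are shared between carbonic acid and the hydroxy allene. Laying the two drawings side by side, we note that one or more of the bonds that form or break in the second reaction end at a hydrogen atom, in the first reaction none does; both start from two molecules and end as one; the two are paired because their electronic barriers lie within 5.0 kcal/mol, their heavy atoms within three, they share no molecule and are not of one class.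

The level is ωB97M-V/def2-TZVP on geometries from B3LYP-D3(BJ)/def2-SVP in the gas phase throughout; each barrier is counted from the separated molecules. Temperature 298.15 K; zero-point and thermal terms from a frequency calculation at B3LYP-D3(BJ)/def2-SVP.

For the first reaction, in kcal/mol: 25.9 in electronic energy, 28.0 with zero-point energy, 26.7 as an enthalpy, 39.0 as a free energy (harmonic, 1 atm), 37.2 as a free energy (low modes after Grimme, 1 M).

For the second reaction, in kcal/mol: 25.0 in electronic energy, 23.5 with zero-point energy, 22.8 as an enthalpy, 35.5 as a free energy (harmonic, 1 atm), 33.9 as a free energy (low modes after Grimme, 1 M).

Look once more at the left-hand sides: carbon dioxide and the nitrogen chain in one equation, carbonic acid and the hydroxy allene in the other, each pair of molecules ending as a single product. From 1 atm to 1 M both free-energy barriers fall by 1.9 kcal/mol at 298.15 K (RT ln 24.46): in each reaction two molecules become one saddle point. The low modes' treatment after Grimme moves the first reaction's barrier by about +0.1 and the second's by about +0.2 kcal/mol in the last step, apart from the standard state.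

The two barriers, within 1.0 kcal/mol of each other in electronic energy, lie 3.3 kcal/mol apart in free energy (low modes after Grimme, 1 M), the first reaction's the higher. Zero-point energy changes the first reaction's barrier less the second's by +3.6, the step to enthalpy by -0.6, the step to free energy by -0.4 and the last step by -0.2 kcal/mol: +2.4 kcal/mol in all, from +0.9 kcal/mol in electronic energy to +3.3 kcal/mol in free energy (low modes after Grimme, 1 M); a plus raises the first reaction's barrier against the second's. Of the four steps zero-point energy moves the gap most; that step leads in 57 of every 100 pairs of this kind (a hydrogen at the changing bonds in one reaction alone; both from two molecules to one) drawn as this one is, computed alike, in which one step leads at all; zero-point energy and the step to enthalpy pull against each other. Adding zero-point energy moves the second reaction's barrier by -1.5 and the first reaction's by +2.1 kcal/mol: the second reaction's step is the lower by 3.6 kcal/mol.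

The bond O14-H14 sits in the hydroxyl group that C4 carries in the second reaction as drawn. Above 2,500 cm-1 the first reaction has six modes in the two separate molecules and six at the saddle point, the second six and five; in both the first count equals the number of bonds to hydrogen atoms; the second reaction has one such mode fewer at its saddle point and one bond to hydrogen that breaks, O14-H14; the first reaction has none fewer and none that breaks. Sorting the stretches of the bonds to hydrogen in both drawings from everything else, the calculation has it that the modes above 2,500 cm-1 move the first reaction's barrier by 0.0 and the second's by -5.5 kcal/mol: the second reaction's part is the lower by 5.5 kcal/mol; all other modes together move the first's by +2.1 and the second's by +4.0 kcal/mol. Back on the board, our own pair has H14 at the changing bonds of the second reaction, and as in 67 of 100 pairs of this kind, the reaction with a hydrogen among the atoms whose bonds form or break has the lower zero-point step; this share is counted over all pairs of the kind, and asks only which zero-point step is the lower. The modes above 2,500 cm-1 are the stretches of the bonds to hydrogen; in the second reaction the hydrogen whose bond breaks has no such stretch at the saddle point, and that stretch's zero-point energy comes off the barrier; all other modes together take back 1.9 kcal/mol of the 5.5 kcal/mol that the modes above 2,500 cm-1 put between the two zero-point steps.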